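The question is how high the barrier of the step `CSc1ccc([N:9]=[N+:8]=[N-:6])cc1.C/[CH:7]=[CH:3]\C=O>>CSc1ccc([N:9]2[N:8]=[N:6][C@H:3](C=O)[C@@H:7]2C)cc1` stands, how long its two new bonds are at the transition state, and where that transition state sits on the path.

The forecaster pictured one molecule as a dipole and the other as a dipolarophile. The step drawn here, read from left to right, is a 1,3-dipolar cycloaddition of an azide to an alkene. Partner A is `CSc1ccc([N:9]=[N+:8]=[N-:6])cc1`, which bears N6, N8 and N9, and partner B is `C/[CH:7]=[CH:3]\C=O`, which bears C3 and C7. Two new bonds form, N9-C7 and N6-C3, and they close a ring of five atoms in the product. N9 bears the aryl ring with its para methylthio group, C3 bears the aldehyde group, and C7 bears the methyl group.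

The forecaster reasoned that the aldehyde group left C7 short of electrons. It reasoned that the methylthio group fed electron density through the aryl ring into N9. N9 was thought to be the more nucleophilic end of partner A and should reach toward C7. The forecaster expected N6 to close on C3 with charge spreading onto the carbonyl oxygen. N9-C7 should therefore be the shorter partial bond at the transition state. The forecaster expected a clear gap between the two lengths.

For the barrier, the forecaster argued that partner A would have to bend and that partner B would have to pyramidalise. It expected the methyl group on C7 to add a further cost near the aryl ring on N9. The aldehyde group should lower the barrier, while the cis geometry should push it up. The forecaster judged that the transition state would be central, with the partial bonds still long and the ring partly closed.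

Now to the optimised saddle point, one new bond at a time. The structure has N9-C7 measuring 2.07 Å at the transition state. The forecast of 2.15 Å for N9-C7 is 0.08 Å longer than the calculated value and counts as a hit. At the other end of the forming ring, the structure has N6-C3 measuring 2.18 Å. The forecast of 2.35 Å for N6-C3 is 0.17 Å longer than the calculated value. The finished ring has N9-C7 measuring 1.48 Å at the product end of the path and N6-C3 measuring 1.48 Å.

Next comes the height of the climb. What follows is electronic energy at ωB97M-V/def2-TZVP on geometries from B3LYP-D3(BJ)/def2-SVP in the gas phase wherever nothing else is named, with each barrier counted from the separated molecules. The energy of the saddle point can be split into the distortion of each partner and the interaction between them. The 21.5 kcal/mol of electronic energy to distort partner A, the 8.0 kcal/mol of electronic energy to distort partner B and the electronic interaction energy of -18.7 kcal/mol between them add up to the barrier of 10.8 kcal/mol in electronic energy above the separated molecules at B3LYP-D3(BJ)/def2-SVP in the gas phase. On the height itself across the methods, with the saddle point and the minima on both sides kept as optimised at B3LYP-D3(BJ)/def2-SVP, the barrier in electronic energy above the separated molecules in the gas phase comes to 10.8 kcal/mol at B3LYP-D3(BJ)/def2-SVP, 13.5 kcal/mol at M06-2X/6-31G(d), 13.3 kcal/mol at PBE0-D3(BJ)/def2-TZVP, 14.7 kcal/mol at ωB97X-D/def2-SVP and 16.0 kcal/mol at ωB97M-V/def2-TZVP. The blind forecast of 19.0 kcal/mol for the barrier in electronic energy above the separated molecules at ωB97M-V/def2-TZVP//B3LYP-D3(BJ)/def2-SVP in the gas phase lies 3.0 kcal/mol over the calculated value. For the step as a whole, the calculation has a -27.7 kcal/mol reaction energy in electronic energy between the separate, relaxed molecules of the two sides at ωB97M-V/def2-TZVP//B3LYP-D3(BJ)/def2-SVP in the gas phase.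

That leaves the place of the saddle point on the path. By bond order is meant the Wiberg bond order in the IAO basis, by charge the IAO charge, at B3LYP-D3(BJ)/def2-SVP. The two new bonds stand at a bond order of 0.38 for N9-C7 at the transition state and a bond order of 0.34 for N6-C3. In the product as drawn, N9-N8 is a single bond, N8-N6 a double bond and C7-C3 a single bond. The saddle point has a bond order of 1.37 for N9-N8 at the transition state, a bond order of 2.10 for N8-N6 and a bond order of 1.41 for C7-C3. The optimised structure also comes with a synchronicity of 0.93 at the transition state. N9-C7 has covered 40% of the way to its product bond order at the transition state, and N6-C3 has covered 35% of the way to its product bond order. The two forming bonds have made 37% of their change in bond order on average. The blind forecast that the transition state would be central does not hold: the saddle point is early.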